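The question is how high the barrier of this step stands, and what that number becomes as one passes from one kind of energy to the next.

Drawn as `COc1cccc([C:6](=[O:5])[CH:9]=[C:10]=[O:4])c1.[CH2:2]=[O:8]>>COc1cccc([C:6]2=[CH:9][C:10](=[O:4])[O:8][CH2:2][O:5]2)c1`, the step puts a methoxyphenyl ring and the carbonyl oxygen O5 on C6. C6 is joined through C9, which bears one hydrogen, to the ketene carbon C10, and C10 carries O4. The partner is formaldehyde, with two hydrogens on C2 and O8 doubly bonded to C2. O5-C2 and C10-O8 are the new bonds. C6-C9 rises to a double bond. O5-C6 drops to a single bond, C9-C10 drops to a single bond and C2-O8 drops to a single bond. The drawn product holds a six-membered ring.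

The step drawn here, read from left to right, is a [4+2] cycloaddition of an alpha-oxoketene with a carbonyl compound to a 1,3-dioxin-4-one.

From the structures one would expect C10 to be strongly electrophilic. The forecaster reasoned that O8 would attack C10 through an unshared pair in the ketene plane. It reasoned that O5 should close onto C2, the most electrophilic carbonyl carbon available. The forecaster argued that such in-plane attack would need little distortion of either partner. Formaldehyde has no substituents, and that should also keep the barrier down. The step would trade the ketene pi bond and the formaldehyde pi bond for two new single bonds and should therefore run clearly downhill.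

For the energies, what follows is electronic energy at ωB97M-V/def2-TZVP on geometries from B3LYP-D3(BJ)/def2-SVP in the gas phase wherever nothing else is named, with each barrier counted from the separated molecules. The step has a barrier in electronic energy above the separated molecules at ωB97M-V/def2-TZVP//B3LYP-D3(BJ)/def2-SVP in the gas phase that comes to 3.3 kcal/mol. On the height of this climb, the blind forecast of 12.0 kcal/mol for the barrier in electronic energy above the separated molecules at ωB97M-V/def2-TZVP//B3LYP-D3(BJ)/def2-SVP in the gas phase was 8.7 kcal/mol too high.

Next comes a barrier in electronic energy with zero-point energy above the separated molecules at ωB97M-V/def2-TZVP//B3LYP-D3(BJ)/def2-SVP in the gas phase that comes to 5.6 kcal/mol. The thermal correction brings a barrier in enthalpy above the separated molecules at ωB97M-V/def2-TZVP//B3LYP-D3(BJ)/def2-SVP in the gas phase that comes to 4.6 kcal/mol.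

The free energy of activation is the difference in Gibbs free energy between the saddle point and the separated molecules at a stated temperature and standard state, the quantity that enters the rate constant.

The harmonic treatment gives a barrier in free energy (harmonic, 1 atm) above the separated molecules at ωB97M-V/def2-TZVP//B3LYP-D3(BJ)/def2-SVP in the gas phase that comes to 17.0 kcal/mol. Handling the low modes separately yields a barrier in free energy (low modes after Grimme, 1 atm) above the separated molecules at ωB97M-V/def2-TZVP//B3LYP-D3(BJ)/def2-SVP in the gas phase that comes to 17.2 kcal/mol. A change of standard state brings a barrier in free energy (harmonic, 1 M) above the separated molecules at ωB97M-V/def2-TZVP//B3LYP-D3(BJ)/def2-SVP in the gas phase that comes to 15.1 kcal/mol. The final entry of this series is a barrier in free energy (low modes after Grimme, 1 M) above the separated molecules at ωB97M-V/def2-TZVP//B3LYP-D3(BJ)/def2-SVP in the gas phase that comes to 15.3 kcal/mol.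

The path ends with a reaction energy in electronic energy between the minima at the two ends of the path at ωB97M-V/def2-TZVP//B3LYP-D3(BJ)/def2-SVP in the gas phase that comes to -29.8 kcal/mol. Its two ends also show a reaction energy in electronic energy between the minima at the two ends of the path at B3LYP-D3(BJ)/def2-SVP in the gas phase that comes to -29.8 kcal/mol. The relaxed molecules have a reaction energy in electronic energy between the separate, relaxed molecules of the two sides at ωB97M-V/def2-TZVP//B3LYP-D3(BJ)/def2-SVP in the gas phase that comes to -34.6 kcal/mol. The blind forecast of -22.0 kcal/mol for the reaction energy in electronic energy between the separate, relaxed molecules of the two sides at ωB97M-V/def2-TZVP//B3LYP-D3(BJ)/def2-SVP in the gas phase was 12.6 kcal/mol too high.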